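Question: for the fragmentation `C=[C:7]1[CH2:8]N[C:5](=O)[C@H:9]1C>>C=[C:7]=[CH:9]C.O=[C:5]1N[CH2:8]1`, what would be forecast from the structures alone for the barrier, the position of the transition state and two of the changing bond lengths, and what does the calculation give?

The forecaster thought at once that everything on the product side would be costly. It reasoned that the three-membered lactam would be a severely unfavourable ring whose nitrogen lone pair could hardly conjugate with the carbonyl group. The forecaster judged the cumulated diene to be a poorer arrangement than a simple alkene. The forecaster held that the reactant would be a comfortable amide ring with a well-conjugated carbonyl group. The forecaster concluded that the step should cost a great deal of energy and that the transition state should look like the products, which it called late. The forecaster thought that the methyl group on C9 and the nitrogen lone pair might help somewhat, but it expected neither to make up for the cost of the small ring. The forecaster therefore expected a barrier above those of ordinary pericyclic steps. For the geometry it expected the new C8-C5 contact to be rather short for a forming bond and the C9-C5 bond to be substantially stretched.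

Now the structures as drawn. The reactant `C=[C:7]1[CH2:8]N[C:5](=O)[C@H:9]1C` is a five-membered ring in which C7 carries an exocyclic methylene group and is bonded to both C8 and C9. C5 is the carbonyl carbon, bonded to nitrogen and to C9, and C9 carries a methyl group. The products are `C=[C:7]=[CH:9]C` and `O=[C:5]1N[CH2:8]1`. Between the two pictures C8-C5 forms, C9-C5 breaks and C8-C7 breaks, while C9-C7 rises to a double bond. The four reacting atoms C5, C8, C7 and C9 make up a four-membered ring at the transition state.

The geometry comes next. The calculation gives lengths of 1.68 Å for C8-C5 and 1.82 Å for C9-C5 and 2.45 Å for C8-C7 at the transition state. For the electronic side of the same picture, bond orders are Wiberg bond orders in the IAO basis and charges are IAO charges, at B3LYP-D3(BJ)/def2-SVP on the data set's geometries. The calculation finds a C8-C5 bond order of 0.61 at the transition state, a C9-C5 bond order of 0.49 and a C8-C7 bond order of 0.12. The bond between the two carbons of the future diene shows a C9-C7 bond order of 1.30. On how far each bond has come: C8-C5 has made 67% of its change in bond order, and C9-C5 has made 48% of its change in bond order. For the third bond, C8-C7 has made 88% of its change in bond order. Set against its neighbours, C8-C7 is further along than C8-C5 at the transition state, and at the transition state, C8-C7 is further along than C9-C5. Over all three, on average the three forming and breaking bonds stand at 67% of their change in bond order at the transition state. The charges at the four ring atoms come out as a charge of 0.40 e on C5, a charge of -0.13 e on C9 and a charge of 0.14 e on C7. The remaining atom carries a charge of -0.24 e on C8.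

With the geometry in hand, the question of height can be asked. On the convention: what follows is electronic energy at B3LYP-D3/TZVP in the gas phase wherever nothing else is named, with each barrier counted from the reactant as the data set optimised it on its own. The energies are the RGD1 data set's own, at B3LYP-D3/TZVP; the set assigned the saddle point to this reaction with a trained classifier and reports no path followed from it at a DFT level; bond orders and charges are ours, at B3LYP-D3(BJ)/def2-SVP on the data set's geometries. The calculation gives a 124.1 kcal/mol barrier in electronic energy at B3LYP-D3/TZVP in the gas phase (above the reactant as the data set optimised it on its own). Between the two sides it gives a reaction energy of 79.1 kcal/mol in electronic energy at B3LYP-D3/TZVP in the gas phase (between the molecules of the two sides, each as the data set optimised it on its own). For the back reaction it gives a 44.9 kcal/mol reverse barrier in electronic energy at B3LYP-D3/TZVP in the gas phase (above the separate products, each as the data set optimised it on its own).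

The verdicts follow, item by item. On the height: the blind forecast of 72.0 kcal/mol for the barrier in electronic energy at B3LYP-D3/TZVP in the gas phase (above the reactant as the data set optimised it on its own) came out 52.1 kcal/mol too low. On the position of the saddle point: the blind forecast that the transition state would be late holds: the saddle point is late. On the forming bond: the blind forecast of 2.05 Å for C8-C5 at the transition state came out 0.37 Å too long. On the breaking bond at the carbonyl carbon: the forecast of 2.15 Å for C9-C5 came out 0.33 Å too long.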